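In `C/[N+:7]([CH2-:1])=[CH:2]\C#N.CN(C)[CH:4]=[CH2:6]>>CN(C)[C@@H:4]1[C@@H:2](C#N)[N:7](C)[CH2:1][CH2:6]1` two bonds have to be made, C2-C4 and C1-C6, and the drawn structures show no bond that is broken outright. As drawn, from left to right, this step is a 1,3-dipolar cycloaddition of an azomethine ylide to an alkene. The ylide `C/[N+:7]([CH2-:1])=[CH:2]\C#N` has its reacting atoms in a row: C1, N7 and C2. N7 bears the formal positive charge and a methyl group; it is joined by a single bond to C1, a methylene end with the formal negative charge, and by a double bond to C2. C2 carries one hydrogen and the cyano group. The alkene `CN(C)[CH:4]=[CH2:6]` offers two carbons. C4 carries one hydrogen and the dimethylamino group, attached through its nitrogen; C6 is a methylene end with no substituent. Neither partner contains a ring as drawn. The new bond C2-C4 joins the carbon with the cyano group to the carbon with the dimethylamino group, and the new bond C1-C6 joins the two methylene ends. The double bonds C4-C6 and C2-N7 drop to single bonds. The product `CN(C)[C@@H:4]1[C@@H:2](C#N)[N:7](C)[CH2:1][CH2:6]1` has a new saturated five-membered ring of C1, C6, C4, C2 and N7, and it carries no formal charges. N7 is a neutral ring nitrogen that keeps its methyl group. The cyano group on C2 and the dimethylamino group on C4 stand on neighbouring ring carbons, each of which holds one hydrogen and is drawn as a stereocentre, while C1 and C6 are ring methylene groups. Counted from the complex of the two partners: electronic energies, gas phase, geometries from B3LYP-D3(BJ)/def2-SVP throughout. The two molecules first bind to a complex that lies 8.4 kcal/mol below them at B3LYP-D3(BJ)/def2-SVP; the saddle point lies above that complex and 0.6 kcal/mol below the separated molecules: hence the barriers here count from the complex. Keep basis-set superposition in mind: with a double-zeta basis, partners that sit close use each other's basis functions, so the complex and the saddle point both come out a few kcal/mol too low relative to the separated molecules. 7.8 kcal/mol at B3LYP-D3(BJ)/def2-SVP, 10.3 kcal/mol at ωB97M-V/def2-TZVP: this step's barrier moves by +2.5 kcal/mol between the two. Among the 308 steps of its class computed alike the median move is +1.5 kcal/mol; between +0.4 kcal/mol and +2.5 kcal/mol lie eight of ten: this step lies at the upper edge of that span. In eight of ten or more of these steps the class's median, added to the barrier at B3LYP-D3(BJ)/def2-SVP, gave the barrier at ωB97M-V/def2-TZVP to within 1.1 kcal/mol: on a next step of the class computed alike allow for that much. For this step too the sum came within the allowance: 9.3 kcal/mol, 1.0 kcal/mol from its barrier at ωB97M-V/def2-TZVP; without the median added the miss is 2.5 kcal/mol; this step is itself among the 308 steps counted.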